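`O=c1o[cH:8][c:9](C(F)(F)F)[cH:2][cH:1]1.FC(F)[C:6]#[CH:7]>>O=C1O[C@H:8]2[C:9](C(F)(F)F)=[CH:2][C@@H:1]1[C:6](C(F)F)=[CH:7]2`

`O=c1o[cH:8][c:9](-c2ccccc2)[cH:2][cH:1]1.FC(F)[C:6]#[CH:7]>>O=C1O[C@@H:8]2[C:9](c3ccccc3)=[CH:2][C@H:1]1[C:6](C(F)F)=[CH:7]2`

The two reactions drawn here belong to one class: read from left to right, each is a Diels-Alder reaction of a 2-pyrone with an alkyne.

In the trifluoromethyl member and the phenyl member alike, the alkyne partner is the same molecule: a terminal alkyne in which C6 carries a difluoromethyl group and C7 carries a hydrogen atom. The other partner in each member is a pyrone, a six-membered unsaturated lactone ring with the ring oxygen beside the carbonyl carbon. Going round the ring from the carbonyl carbon, the atoms are C1, C2, C9, C8 and the ring oxygen, and the diene runs from C1 through C2 and C9 to C8. Two bonds form, C1-C6 and C8-C7, and no bond breaks. C1 stands beside the carbonyl carbon, and C8 stands beside the ring oxygen. Within the diene, C1-C2 drops to a single bond, C9-C8 drops to a single bond and C2-C9 rises to a double bond. The triple bond C6-C7 becomes a double bond. The one group that is changed stands on C9: a trifluoromethyl group in the trifluoromethyl member, a phenyl group in the phenyl member. C9 is the end of neither new bond, but it is bonded directly to C8, which receives one. Each product is a bridged bicycle with C1 and C8 as bridgeheads. Three bridges link them: the lactone unit of carbonyl carbon and ring oxygen, the C2-C9 double bond with the changed group on C9, and the C6-C7 double bond with the difluoromethyl group on C6.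

Two barriers that lie 1.0 kcal/mol or less apart count as too close to call; for either member a barrier is the height above the separated molecules; one set of geometries, from B3LYP-D3(BJ)/def2-SVP, serves both levels; all barriers here are electronic energies in the gas phase.

The trifluoromethyl member comes to a barrier of 15.8 kcal/mol at B3LYP-D3(BJ)/def2-SVP, the phenyl member to one of 14.0 kcal/mol; the phenyl member's is the lower by 1.8 kcal/mol.

At ωB97M-V/def2-TZVP, the trifluoromethyl member has a barrier of 20.5 kcal/mol and the phenyl member one of 18.2 kcal/mol; the phenyl member's is the lower by 2.3 kcal/mol.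

The trifluoromethyl member's barrier moves by +4.7 kcal/mol from B3LYP-D3(BJ)/def2-SVP to ωB97M-V/def2-TZVP, the phenyl member's by +4.2 kcal/mol; the gap, the phenyl member's barrier less the trifluoromethyl member's, goes from -1.8 kcal/mol to -2.3 kcal/mol: a move of 0.5 kcal/mol.

Among 533 counted pairs that 315 reactions of the class form, barriers move by 4.6 kcal/mol in the median, gaps by 0.6 kcal/mol, each taken without its sign; in eight of ten pairs the gap moves by 1.4 kcal/mol at most; where the gap is called at B3LYP-D3(BJ)/def2-SVP, in 344 pairs, the order holds at ωB97M-V/def2-TZVP in 251, turns in 14 and is too close to call in 79; the count takes in this pair too.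

When a further pair of the class is taken up, the gap at B3LYP-D3(BJ)/def2-SVP stands for the gap at ωB97M-V/def2-TZVP, give or take 1.4 kcal/mol in eight cases of ten; against a gap's 0.6 kcal/mol, a barrier's own median move is 4.6 kcal/mol: twice as much or more; the 1.4 kcal/mol comes from the spread of the gaps' moves and says nothing of the error of either level.

Worked on this pair: a move of 0.5 kcal/mol, within the allowance of 1.4 kcal/mol; the pair's order holds: the phenyl member has the lower barrier at B3LYP-D3(BJ)/def2-SVP and at ωB97M-V/def2-TZVP.

How often such an estimate holds was counted on some computed cases of the class; for further cases it may hold less often.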